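Which groups sit next to the metal? Read them off this step, which brings a manganese hydride pincer complex to an aldehyde on a thiophene ring: `Clc1ccccc1-c1ccsc1[CH:3]=[O:2].[MnH:5]<-1<-2(<-[NH:8](CC[P:6]2(C)C)CC[P:1]1(C)C)(<-[C-]#[O+])<-[C-]#[O+]>>[Mn+:5]<-1<-2(<-[P:6](C)(C)CC[NH:8]1CC[P:1]2(C)C)(<-[C-]#[O+])<-[C-]#[O+].Clc1ccccc1-c1ccsc1[CH2:3][O-:2]`. At the start Mn5 bears two carbon monoxide ligands and an amine pincer with two dimethylphosphino arms. Mn5 also holds the hydride H5, and N8 of the pincer holds H8, while C3 is the aldehyde carbon, with a chlorophenyl group on the neighbouring ring carbon. The two molecules make up a single complex at the start. Energies and structures stem from a neural network potential, OrbMol v2. By the drawing, C3-H5 forms while Mn5-H5 breaks. What happens here is the shift of a hydride from a pincer complex of manganese to a carbonyl group, as far as the ion pair. All three points were calculated as singlets.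

The forecaster had the structures, the type of step, the method and a remark on the start, but no number. The forecaster judged H5 quite hydridic, with two electron-rich dimethylphosphino arms on the metal and a carbon monoxide or a similarly strong field opposite the hydride. It reasoned that these small arms left the aldehyde room to approach, keeping the steric cost low. It expected charge separation to be expensive in the gas phase, but it judged H8 well placed to donate a hydrogen bond to O2 as negative charge built, holding the pair together and lowering the saddle point considerably. It reasoned that conjugation with the thiophene ring slightly reduced the electrophilicity of C3, while the chloroaryl group added a mild inductive pull and the sulfur-bearing ring offered modest stabilisation of the charge. It expected the ion pair, a cation with an open site beside an alkoxide, to lie uphill or near thermoneutral, which made the saddle point somewhat late but not extremely so. It took the start to be a hydrogen-bonded encounter complex and counted its barrier from there.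

How far has H5 travelled? Mn5-H5 comes to 1.70 Å at the saddle point, and at the saddle point C3-H5 reads 1.65 Å. Here is how the forecaster fared. On Mn5-H5 at the saddle the forecaster gave 1.80 Å, which is 0.10 Å too long, and the forecast of 1.55 Å for C3-H5 at the saddle point came out 0.10 Å too short. What is happening around the carbonyl group? O2···H8 stands at 1.75 Å at the saddle, and at the transition state N8-H8 comes to 1.03 Å. At the saddle point O2-C3 stands at 1.25 Å. What holds the metal to its pincer? At the transition state Mn5-N8 comes to 2.14 Å, and Mn5-P1 reads 2.24 Å in the transition structure. Mn5-P6 reads 2.24 Å in the transition structure. Where does the step stop? H8 stays on N8, and at the end it holds O2 in an ion pair, and its own move was not followed, and at the end H5 still bridges to Mn5, although the drawing gives no bond. No bond lengths are given for the start and the end, as too few were checked.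

What about the energies? OrbMol v2 imitates ωB97M-V/def2-TZVPD, and a small network taught at this level on like steps corrected its electronic energies. Follow H5 from Mn5 to C3, this time along the energy axis. Values are gas-phase electronic energy, counted from the first minimum. The hydride crosses a 4.4 kcal/mol barrier. The barrier is counted from a single conformer and arrangement of the partners, and a lower one is not ruled out. End minus start is -0.7 kcal/mol, too little to call one the lower. The forecast of 13.0 kcal/mol for the barrier proved 8.6 kcal/mol too high. Zero-point energy is missing from the electronic energies, while a hydrogen moves in this step.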